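The bonds to make in `CO[C:8](=[CH2:2])/[CH:6]=[CH:3]/CCC/[CH:1]=[CH:9]/F>>CO[C:8]1=[CH:6][C@@H:3]2CCC[C@@H:1]2[C@@H:9](F)[CH2:2]1` are C2-C9 and C3-C1. No bond breaks outright. C2-C8 drops to a single bond, C6-C3 drops to a single bond and C9-C1 drops to a single bond, while C8-C6 rises to a double bond. The methoxy group stays on C8 and the fluorine stays on C9. Three methylene groups tie C3 to C1, so C3-C1 closes a five-membered ring in the product, and C2-C9 closes a six-membered ring made up of C8, C6, C3, C1, C9 and C2. As drawn, from left to right, this step is an intramolecular Diels-Alder reaction.

The saddle point and the minima on both sides were optimised at B3LYP-D3(BJ)/def2-SVP, and the saddle point has a cis ring fusion. M06-2X/6-31G(d) and M06-2X/6-311+G(d,p) are single points on those geometries. Before I plan anything around a barrier, I want two things from this one saddle point. What does a change of level do to the number? And how high is the barrier at each level?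

The energies here use the setting, unless another is named: electronic energy, B3LYP-D3(BJ)/def2-SVP, the gas phase, with a barrier measured from the reactant at its lowest located minimum.

Start with the shifts, one basis set after the other. With B3LYP-D3(BJ)/def2-SVP as the reference, M06-2X/6-31G(d)//B3LYP-D3(BJ)/def2-SVP gives a barrier, counted from the reactant at its lowest located minimum, that is 2.2 kcal/mol higher, in electronic energy in the gas phase. Next to that, with B3LYP-D3(BJ)/def2-SVP as the reference, M06-2X/6-311+G(d,p)//B3LYP-D3(BJ)/def2-SVP gives a barrier, counted from the reactant at its lowest located minimum, that is 4.0 kcal/mol higher, in electronic energy in the gas phase.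

Now the barriers themselves, in the same order. The step starts from a barrier that comes to 27.3 kcal/mol in electronic energy above the reactant at its lowest located minimum at B3LYP-D3(BJ)/def2-SVP in the gas phase. The first single-point level gives a barrier that comes to 29.5 kcal/mol in electronic energy above the reactant at its lowest located minimum at M06-2X/6-31G(d)//B3LYP-D3(BJ)/def2-SVP in the gas phase. The second shows a barrier that comes to 31.3 kcal/mol in electronic energy above the reactant at its lowest located minimum at M06-2X/6-311+G(d,p)//B3LYP-D3(BJ)/def2-SVP in the gas phase.

The other end of the step matters to a synthetic chemist too, because that is the ring system to be isolated. Going from `C=C(/C=C/CCC/C=C/F)OC` to `COC1=C[C@@H]2CCC[C@@H]2[C@@H](F)C1`, the step has a reaction energy that comes to -37.7 kcal/mol in electronic energy between the reactant and the product, each at its lowest located minimum at B3LYP-D3(BJ)/def2-SVP in the gas phase. For the first single-point level the figure is a reaction energy that comes to -43.5 kcal/mol in electronic energy between the reactant and the product, each at its lowest located minimum at M06-2X/6-31G(d)//B3LYP-D3(BJ)/def2-SVP in the gas phase. The second shows a reaction energy that comes to -40.0 kcal/mol in electronic energy between the reactant and the product, each at its lowest located minimum at M06-2X/6-311+G(d,p)//B3LYP-D3(BJ)/def2-SVP in the gas phase.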